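Let us start with the two molecules as drawn. In `C[CH:8]=[C:3]=O` a methyl group and a hydrogen sit on C8, and C8 is double-bonded to C3, which carries the carbonyl oxygen of this ketene. In `CC(C)(C)C=[C:7]=[O:1]` the carbon C7 is double-bonded to O1, and next to C7 stands a carbon bearing a hydrogen and a tert-butyl group.

Two bonds must form: C8-C7 and C3-O1. C8-C3 drops to a single bond, and C7-O1 drops to a single bond. The product `C[C@H:8]1[C:3](=O)[O:1]/[C:7]1=C\C(C)(C)C` has a four-membered ring. We read that ring as C7, C8, C3 and O1. In the product C8 still bears the methyl group, C3 bears the carbonyl oxygen, and C7 is double-bonded to the carbon with the tert-butyl group, outside the ring.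

The step drawn here, read from left to right, is a [2+2] cycloaddition of two ketenes to a 4-alkylidene beta-lactone (the diketene type).

We take the saddle point and the minima on both sides as optimised at B3LYP-D3(BJ)/def2-SVP, and every other level is a single point on those geometries. Three questions go on the board. How high is the barrier at each level? What reaction energy does each level give? And how far does each barrier differ from the one at the level that found the geometries?

To fix our terms, unless something else is named, an energy here is an electronic energy at B3LYP-D3(BJ)/def2-SVP in the gas phase, and a barrier is counted from the separated molecules. We begin with the level that found the geometries, which yields a barrier of 17.3 kcal/mol in electronic energy above the separated molecules at B3LYP-D3(BJ)/def2-SVP in the gas phase. Swapping only the basis set brings a barrier of 16.2 kcal/mol in electronic energy above the separated molecules at B3LYP-D3(BJ)/6-31G(d)//B3LYP-D3(BJ)/def2-SVP in the gas phase. A change of functional on the original basis set yields a barrier of 14.2 kcal/mol in electronic energy above the separated molecules at PBE0-D3(BJ)/def2-SVP//B3LYP-D3(BJ)/def2-SVP in the gas phase. The two remaining levels change functional and basis set at once. One of them returns a barrier of 18.8 kcal/mol in electronic energy above the separated molecules at M06-2X/6-311+G(d,p)//B3LYP-D3(BJ)/def2-SVP in the gas phase. The last of our levels returns a barrier of 19.7 kcal/mol in electronic energy above the separated molecules at ωB97X-D/def2-TZVP//B3LYP-D3(BJ)/def2-SVP in the gas phase.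

Now the other end of the step, with the product set against the two ketenes. We keep the sequence and begin with a -30.3 kcal/mol reaction energy in electronic energy between the separate, relaxed molecules of the two sides at B3LYP-D3(BJ)/def2-SVP in the gas phase. The swap of basis set brings a -31.7 kcal/mol reaction energy in electronic energy between the separate, relaxed molecules of the two sides at B3LYP-D3(BJ)/6-31G(d)//B3LYP-D3(BJ)/def2-SVP in the gas phase. The change of functional brings a -37.8 kcal/mol reaction energy in electronic energy between the separate, relaxed molecules of the two sides at PBE0-D3(BJ)/def2-SVP//B3LYP-D3(BJ)/def2-SVP in the gas phase. Next on the board comes a -28.5 kcal/mol reaction energy in electronic energy between the separate, relaxed molecules of the two sides at M06-2X/6-311+G(d,p)//B3LYP-D3(BJ)/def2-SVP in the gas phase. The list closes with a -29.4 kcal/mol reaction energy in electronic energy between the separate, relaxed molecules of the two sides at ωB97X-D/def2-TZVP//B3LYP-D3(BJ)/def2-SVP in the gas phase.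

Back to the barriers, each set beside the one at the level of the geometries, in the same sequence. For the swap of basis set, going from B3LYP-D3(BJ)/def2-SVP to B3LYP-D3(BJ)/6-31G(d)//B3LYP-D3(BJ)/def2-SVP, in electronic energy in the gas phase, lowers the barrier, counted from the separated molecules, by 1.1 kcal/mol. For the change of functional, going from B3LYP-D3(BJ)/def2-SVP to PBE0-D3(BJ)/def2-SVP//B3LYP-D3(BJ)/def2-SVP, in electronic energy in the gas phase, lowers the barrier, counted from the separated molecules, by 3.0 kcal/mol. For the third single point, going from B3LYP-D3(BJ)/def2-SVP to M06-2X/6-311+G(d,p)//B3LYP-D3(BJ)/def2-SVP, in electronic energy in the gas phase, raises the barrier, counted from the separated molecules, by 1.5 kcal/mol. And for the fourth, going from B3LYP-D3(BJ)/def2-SVP to ωB97X-D/def2-TZVP//B3LYP-D3(BJ)/def2-SVP, in electronic energy in the gas phase, raises the barrier, counted from the separated molecules, by 2.5 kcal/mol.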